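From `C[C@@H:7]1[C:4](c2ccc(Cl)cc2)=[CH:9][CH2:5][S:1]1(=O)=O>>C/[CH:7]=[C:4](\c1ccc(Cl)cc1)[CH:9]=[CH2:5].O=[S:1]=O`, the bonds to break are C7-S1 and C5-S1, and every bond on the right joins atoms already bonded on the left. The step drawn here, read from left to right, is a cheletropic loss of sulfur dioxide from a 3-sulfolene to a diene. The reactant is a five-membered ring of one sulfur and four carbons. Its sulfur, S1, carries two oxo oxygens and is bonded to C7 and C5, the two carbons that part from it. These two carbons differ in what they bear: C7 has a methyl group and one hydrogen and is a stereocentre as drawn, whereas C5 has two hydrogens. Between them lies the ring's double bond, C4 to C9: C4 is attached to C7 and bears a para-chlorophenyl group, and C9 is attached to C5 and bears one hydrogen. The right side shows two separate molecules. One is sulfur dioxide, made of S1 and its two oxygens. The other is an open-chain diene whose four-carbon backbone runs C7, C4, C9, C5. C7-C4 rises to a double bond. C9-C5 rises to a double bond. C4-C9 drops to a single bond. In the diene, C7 is a doubly bonded carbon and a stereocentre no longer, and the drawing places the methyl group and the para-chlorophenyl group on the same side of C7-C4. C5 is the terminal methylene end of the diene. Both levels are run on one set of geometries, from B3LYP-D3(BJ)/def2-SVP; by reaction energy is meant the difference between the separate, relaxed molecules of the two sides; all energies are electronic energies in the gas phase. For this step the calculation gives a reaction energy of 10.6 kcal/mol at B3LYP-D3(BJ)/def2-SVP and of 18.2 kcal/mol at ωB97M-V/def2-TZVP; the shift is +7.6 kcal/mol. Within the class, over 493 counted steps, shifts run from +7.6 kcal/mol to +10.1 kcal/mol in eight cases of ten, with a median of +8.8 kcal/mol; among those counted, this step lies at the lower end of that span. On a further step of the class, add 8.8 kcal/mol to its reaction energy at B3LYP-D3(BJ)/def2-SVP to estimate the one at ωB97M-V/def2-TZVP, with a margin of 1.3 kcal/mol (how far that span reaches from its median); what the margin covers is the shift's spread among the counted steps, not the error of either level. This step by the rule: 10.6 kcal/mol plus 8.8 kcal/mol comes to 19.4 kcal/mol, where ωB97M-V/def2-TZVP gives 18.2 kcal/mol, 1.2 kcal/mol away, inside the margin.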